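The step as drawn is `[CH3:9][OH:4].CC(=O)OC[C:3](C(F)(F)F)=[O:6]>>[CH2:9]=[O:4].CC(=O)OC[C@@H:3](C(F)(F)F)[OH:6]`.

As drawn, from left to right, this step is an uncatalysed transfer of two hydrogens from an alcohol to a carbonyl group.

Which groups sit at the reacting atoms? In methanol, C9 bears H9 and two further hydrogens, and it is bonded to O4, which bears H4. In the second molecule, a trifluoromethyl ketone that also carries an acetate ester, C3 is the carbonyl carbon, doubly bonded to O6. C3 also bears the trifluoromethyl group and a methylene group, and the oxygen on that methylene group belongs to the acetate ester.

Which bonds change between these atoms? Two bonds break: H9-C9 and O4-H4. Two bonds form: H9-C3 and H4-O6. C9-O4 rises to a double bond, and C3-O6 drops to a single bond.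

What is new in the products? C9 and O4 now make up formaldehyde. C3 now bears the former H9 and a hydroxyl group, O6 with the former H4, in a secondary alcohol, and the drawing gives C3 one defined configuration.

Both barriers count from the separated molecules, at B3LYP-D3(BJ)/def2-SVP in the gas phase, with geometries and harmonic frequencies of that level; in this class two molecules meet at the saddle point. Vibrations keep half a quantum each even at absolute zero: the zero-point energy; its change on the way to the saddle point goes into the barrier. A correction of -2.3 kcal/mol leads from this step's barrier of 15.7 kcal/mol in electronic energy to 13.4 kcal/mol with zero-point energy. Counted over 131 of the class's steps, the correction has a median of -2.4 kcal/mol; the middle four fifths reach from -2.9 kcal/mol to -2.0 kcal/mol; the step told here lies inside that range. An estimate for a further step of the class: its electronic barrier with 2.4 kcal/mol taken off, give or take 0.5 kcal/mol; at least four counted steps in five bear that out. Here: 13.3 kcal/mol with the median correction, 13.4 kcal/mol by the calculation: 0.1 kcal/mol apart, inside the margin. With the geometries unchanged, a better level, ωB97M-V/def2-TZVP, gives this step an electronic barrier of 25.4 kcal/mol.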